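A: Take `CCCNC(N)=O` as drawn, labelled `C[CH2:2][CH2:5][NH:7][C:3](=[O:4])[NH2:9]`. A propyl chain hangs on N7, N7 is bonded to the carbonyl carbon C3, and C3 also carries O4 and the amino nitrogen N9. For the opening step: in step 1 C3-Ha forms and C5-Ha and N7-C3 break.

B: Read the two sides for me. Where does Ha sit, and what becomes of C5 and N7?

A: In the reactant Ha sits on C5, the chain carbon next to N7. In the products it sits on C3. With N7-C3 broken, the product side holds two molecules, the imine `[H]/[N:7]=[CH:5]\CC` and formamide `NC=O`. C5-N7 rises to a double bond. In the imine N7 carries one hydrogen, and C5 carries one hydrogen and the ethyl group.

B: Does the amino group on C3 take part?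

A: N9, its hydrogens and O4 are drawn alike on both sides of this step.

B: C5, Ha, C3 and N7 make a ring of four atoms at the saddle point. How far has each bond come there?

A: One note: the charges are IAO charges and the bond orders are of Wiberg's kind, in the IAO basis, at B3LYP-D3(BJ)/def2-SVP on the data set's geometries. The saddle point shows 1.29 Å for C3-Ha and 1.65 Å for C5-Ha and 1.64 Å for N7-C3 at the saddle point of step 1. In bond orders it has C3-Ha with a bond order of 0.56, C5-Ha with a bond order of 0.25 and N7-C3 with a bond order of 0.68. Beside them stands C5-N7 with a bond order of 1.26.

B: And how high is it?

A: A word on the energies comes before the number.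

All energies here are electronic energies, without zero-point or thermal corrections, at B3LYP-D3/TZVP in the gas phase; a barrier counts from the side before its step, each molecule optimised on its own.

From the RGD1 data set come the energies, at B3LYP-D3/TZVP; from us the bond orders and charges, at B3LYP-D3(BJ)/def2-SVP on its geometries; the set tied each saddle point to its reaction by a trained classifier and reports no path followed from any of them at a DFT level.

A: The calculation finds a barrier of 95.2 kcal/mol for step 1. For the other direction it has a reverse barrier of 66.5 kcal/mol for step 1. The step comes with a reaction energy of 28.6 kcal/mol for step 1.

B: Before labels go on into the next entry, what are they worth?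

A: That needs saying now.

Our convention, and no finding, settles which of several like atoms carries a label into the next step; apart from that an atom keeps its label through the whole chain.

A: Now the imine and formamide stand side by side as reactants, labelled `[H]/[N:7]=[CH:5]\[CH2:2]C` and `[NH2:9][CH:3]=[O:4]`. In step 2 C5-Ha and N7-H9 form and C3-Ha and N9-H9 break.

B: Two bonds to hydrogen form on the imine and two break on formamide. What is left of each molecule?

A: In the reactants Ha sits on C3 and H9 on N9. In the products Ha sits on C5 and the former H9 on N7. C5-N7 drops to a single bond, which gives propylamine, `CCCN`. N9-C3 rises to a double bond, which gives isocyanic acid, `[NH:9]=[C:3]=O`, with C3 doubly bonded to both O4 and N9.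

B: And O4 itself?

A: O4 is drawn doubly bonded to C3 on both sides of the step.

B: C5, Ha, C3, N9, H9 and N7 make a ring of six atoms at the saddle point. Which of the four bonds to hydrogen has come how far?

A: At that saddle point the lengths are 1.66 Å for C5-Ha and 1.07 Å for N7-H9 and 1.22 Å for C3-Ha and 1.71 Å for N9-H9 at the saddle point of step 2. The forming pair has C5-Ha with a bond order of 0.24 and N7-H9 with a bond order of 0.71. The breaking pair has C3-Ha with a bond order of 0.65 and N9-H9 with a bond order of 0.19. The two bonds whose drawn order changes show N9-C3 with a bond order of 1.57 and C5-N7 with a bond order of 1.47.

B: The height of this one?

A: The computed value is a barrier of 32.9 kcal/mol for step 2, with a reaction energy of -5.5 kcal/mol for step 2.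

B: On to the amine and isocyanic acid, then.

A: The third step takes `CCCN` and `N=C=O` as reactants, labelled `C[CH2:2][CH2:5][NH2:7]` and `[O:4]=[C:3]=[NH:9]`. In step 3 C3-Ha and N9-H2 form and C5-Ha and C2-H2 break.

B: Where do Ha and H2 sit on the two sides?

A: In the reactants Ha sits on C5 and H2 on C2, the neighbouring carbon of the chain. In the products Ha sits on C3 and the former H2 on N9. C5-C2 rises to a double bond, and the amine has become the enamine `C/C=C\N`. N9-C3 drops to a single bond, and isocyanic acid has become formamide, `NC=O`, labelled `[CH:3](=[O:4])[NH2:9]`. The amino group of N7 and the former H9 is drawn alike on both sides.

B: C2, H2, N9, C3, Ha and C5 make a ring of six atoms at the saddle point. How high does it lie?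

A: For this one the calculation has a barrier of 46.7 kcal/mol for step 3 and a reaction energy of 5.6 kcal/mol for step 3.

B: That leaves two molecules, each with one double bond to offer.

A: The fourth step puts the enamine `C/[CH:2]=[CH:5]\N` beside formamide `[NH2:9][CH:3]=[O:4]`. In step 4 C2-C3 and C5-O4 form.

B: No bond breaks as drawn, then. What do the two double bonds do?

A: C5-C2 drops to a single bond, and C3-O4 drops to a single bond. C2, C3, O4 and C5 are the reacting atoms, a ring of four atoms at the saddle point. The product is one molecule, `CC1[C@H](N)O[C@H]1N`, labelled `C[CH:2]1[C@H:3]([NH2:9])[O:4][C@H:5]1[NH2:7]`. It has a four-membered ring of three carbons and one oxygen. C2 bears the methyl group, C3 the amino group of N9, and C5 the amino group of N7. The drawing marks C3 and C5 as stereocentres.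

B: And its height?

A: Its saddle point comes with a barrier of 44.4 kcal/mol for step 4. The other direction has a reverse barrier of 35.4 kcal/mol for step 4. The step itself shows a reaction energy of 9.0 kcal/mol for step 4.

B: With all five sides drawn, what does the energy profile of this road look like as a whole?

Each step is an entry of its own in the data set; we have joined them: one entry's product side is the next entry's reactant side, and its energies in the two entries agree within 0.05 kcal/mol. Whether a molecule would take this road, the numbers do not say.

A: The sides come as the products of step 1 lying 28.6 kcal/mol above the starting molecule, the products of step 2 lying 23.1 kcal/mol above the starting molecule and the products of step 3 lying 28.7 kcal/mol above the starting molecule. Next comes the product of step 4 lying 37.7 kcal/mol above the starting molecule. The saddle points come as the saddle point of step 1 lying 95.2 kcal/mol above the starting molecule, the saddle point of step 2 lying 61.5 kcal/mol above the starting molecule and the saddle point of step 3 lying 69.8 kcal/mol above the starting molecule. With them stands the saddle point of step 4 lying 73.1 kcal/mol above the starting molecule.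

B: On the amine and isocyanic acid: the way on from the products of step 2, 46.7 kcal/mol to get over step 3's saddle point, is higher than the way back, 38.3 kcal/mol to get over step 2's.

A: On the steps set against each other: the largest barrier, 95.2 kcal/mol, is step 1's, and no rise to a later saddle point is larger: judged by electronic energy, step 1 is the slowest step of this chain.

B: On the top of the profile: no point of this chain lies higher than the saddle point of step 1, 95.2 kcal/mol above the starting molecule.

A: For the second step's place on it: step 2's barrier, 32.9 kcal/mol, is counted from the products of step 1, which lie 28.6 kcal/mol above the starting molecule: so the saddle point of step 2 lies 61.5 kcal/mol above the starting molecule.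

B: On the last side: this chain ends 37.7 kcal/mol above the starting molecule.

A: And on the enamine and formamide: the way on from the products of step 3, 44.4 kcal/mol to get over step 4's saddle point, is higher than the way back, 41.1 kcal/mol to get over step 3's.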